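`[CH:7]#[N+:8][NH-:9].CC(C)O[CH:3]=[CH2:1]>>CC(C)O[C@H:3]1[NH:9][N:8]=[CH:7][CH2:1]1` Two bonds form, C7-C1 and N9-C3, and none breaks. As drawn, one partner is a chain of three atoms, a carbon bearing one hydrogen, a nitrogen with a formal positive charge and a terminal nitrogen with a formal negative charge; the other is a vinyl ether carrying an isopropoxy group. The product is a ring of five atoms. Where the path begins, the two partners lie side by side in one complex.

The IAO charges on the labelled atoms, at B3LYP-D3(BJ)/def2-SVP, in e, each at the reactant end of the path, at the transition state and at the product end: C7 -0.20, -0.15, -0.05; N8 0.17, 0.06, -0.17; N9 -0.42, -0.44, -0.29; C1 -0.38, -0.35, -0.28; C3 0.07, 0.10, 0.18. N8 is the middle atom of the three-atom chain, drawn with the formal positive charge, bonded to the carbon on one side and to the terminal nitrogen on the other; among the labelled atoms N8 has become more negative by 0.11 e on the way to the transition state, more than any other. Most of the shift in charge on the labelled atoms comes after the transition state.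

Once more in the order reactant end of the path, transition state, product end, the bonds that change have these Wiberg orders (IAO basis, at B3LYP-D3(BJ)/def2-SVP): C7-C1 0.00, 0.29, 1.01; N9-C3 0.00, 0.13, 0.98; C7-N8 2.24, 2.06, 1.85; C1-C3 1.87, 1.60, 0.99; N8-N9 1.55, 1.47, 1.10. C7-C1 joins the carbon end of the three-atom chain to the methylene end of the vinyl group, and N9-C3 joins the terminal nitrogen to the vinyl carbon that bears the isopropoxy oxygen. In the calculation, of the bonds that form or break, C7-C1, which forms, has come furthest at the transition state, 29% of its change in bond order, and N9-C3, which forms, least, 13%. A synchronicity of 1 would mean that the bonds that form or break (C7-C1 and N9-C3) have all gone through the same share of their change in bond order at the transition state; it is 0.62, and the bonds that only change their order are not counted in it. Added up over the changing bonds that end at one atom, the Wiberg orders at the reactant end of the path, at the transition state and at the product end come to: N8 (C7-N8 and N8-N9): 3.79, 3.53, 2.95, at the transition state neither lowest nor highest by as much as 0.10. With the reacting atoms arranged in a ring of five atoms at the transition state, closing C7-C1 and N9-C3 costs, by the calculation, a 7.6 kcal/mol barrier in electronic energy above the separated molecules at ωB97M-V/def2-TZVP//B3LYP-D3(BJ)/def2-SVP in the gas phase.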